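Student: When this furan closes a bond across its own ring, where along the path does the top of the hill sit, and how high is it?

Tutor: Start with what is drawn. The reactant `N[c:1]1o[cH:5][c:4](O)[c:2]1O` is a five-membered ring with one oxygen. C1 and C5 are the two carbons joined to that oxygen. C1 carries the amino group, and C5 carries only a hydrogen. C2 and C4 each carry a hydroxyl group. In the product `N[C@:1]12O[C@H:5]1[C:4](O)=[C:2]2O` a new bond C1-C5 forms across the ring. C1, C5 and the ring oxygen then make a three-membered ring, and C1, C2, C4 and C5 make a four-membered ring joined to it along the new bond. In the drawing C1-C2 drops to a single bond, C2-C4 rises to a double bond, and C4-C5 drops to a single bond. No bond breaks.

A forecaster who saw only these structures reasoned as follows. The forecaster argued that the ring's delocalized stabilization would be given up while two small rings are built. It reasoned that the three donor substituents could take something off the cost, but it thought that they could not make up for it. The forecaster expected a four-electron closure disfavoured by orbital symmetry, and a very high barrier was therefore expected. The product was expected to lie well above the reactant, so the forecaster concluded that the transition state should look like the product. The forecaster judged that a single forming bond should give one continuous passage over one transition state.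

Now walk along the path. Two conventions come with it: energies are given in electronic energy at B3LYP-D3(BJ)/def2-SVP in the gas phase, unless something else is named, and a barrier is counted from the minimum at the reactant end of the path. Also, by bond order is meant the Wiberg bond order in the IAO basis, by charge the IAO charge.

Look at the distance between the two carbons beside the oxygen near the start of the stretch: 6% into the stretch of the path in which the bonds change, the electronic energy at B3LYP-D3(BJ)/def2-SVP in the gas phase stands at 76.5 kcal/mol above the minimum at the reactant end of the path; C1-C5 is 2.03 Å long (bond order 0.19).

Where is the summit? The calculation places it as follows: the transition state comes at 32% of the stretch of the path in which the bonds change. On its position: the blind forecast that the transition state would be late does not hold: judged by how far the bond changes have come, the transition state is early.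

How high is that summit? The calculation gives a barrier of 78.9 kcal/mol in electronic energy above the minimum at the reactant end of the path at B3LYP-D3(BJ)/def2-SVP in the gas phase. On the same geometries the second method gives a barrier of 77.0 kcal/mol in electronic energy above the minimum at the reactant end of the path at ωB97M-V/def2-TZVP//B3LYP-D3(BJ)/def2-SVP in the gas phase. On the height: the blind forecast of 68.0 kcal/mol for the barrier in electronic energy above the minimum at the reactant end of the path at B3LYP-D3(BJ)/def2-SVP in the gas phase came out 10.9 kcal/mol too low.

Past the summit, keep your eye on the same pair of carbons and on the energy at the product side of the stretch: 77% into the stretch of the path in which the bonds change, the electronic energy at B3LYP-D3(BJ)/def2-SVP in the gas phase stands at 69.9 kcal/mol above the minimum at the reactant end of the path; C1-C5 is 1.60 Å long (bond order 0.76).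

That leaves the question of how the passage is shaped, and here the blind forecast that the path would run in one stage holds: the path runs in one stage.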